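Two bonds to make in `C=C[C:4]#[N+:8][O-:2].COC[C:9](C)=[S:3]>>C=C[C:4]1=[N:8][O:2][C@:9](C)(COC)[S:3]1`: C4-S3 and O2-C9. In `C=C[C:4]#[N+:8][O-:2]`, C4 carries the vinyl group and is triple-bonded to N8, and N8 carries O2. In `COC[C:9](C)=[S:3]`, C9 is double-bonded to S3 and carries a methyl group and a methoxymethyl group. No bond breaks outright as drawn. What gives way is multiple bonding: C4-N8 drops to a double bond, and S3-C9 drops to a single bond. The formal charges on N8 and O2 are gone in the product, and the new ring holds five atoms: C4, N8, O2, C9 and S3.

The step drawn here, read from left to right, is a 1,3-dipolar cycloaddition of a nitrile oxide to a thiocarbonyl group.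

Open points for later me: how high is the climb to the saddle point, and does "the barrier" stay one number once I leave bare electronic energy? Which corrections move it, and in which direction?

Before any number, the convention for these notes: barriers are counted from the separated molecules; unless something else is named they are given in electronic energy, in the gas phase, at ωB97M-V/def2-TZVP//B3LYP-D3(BJ)/def2-SVP. With that settled, the saddle point comes out at a barrier of 3.3 kcal/mol in electronic energy above the separated molecules at ωB97M-V/def2-TZVP//B3LYP-D3(BJ)/def2-SVP in the gas phase. Bare electronic energy is the bottom rung of the ladder.

The next rung is zero-point energy, which gives a barrier of 4.1 kcal/mol in electronic energy with zero-point energy above the separated molecules at ωB97M-V/def2-TZVP//B3LYP-D3(BJ)/def2-SVP in the gas phase. Going from electronic energy to electronic energy with zero-point energy at B3LYP-D3(BJ)/def2-SVP in the gas phase moves the barrier, counted from the separated molecules, by 0.8 kcal/mol, which counts as about the same. Enthalpy comes next, with a barrier of 3.8 kcal/mol in enthalpy above the separated molecules at ωB97M-V/def2-TZVP//B3LYP-D3(BJ)/def2-SVP in the gas phase. Going from electronic energy to enthalpy at B3LYP-D3(BJ)/def2-SVP in the gas phase moves the barrier, counted from the separated molecules, by 0.5 kcal/mol, which counts as about the same.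

Now free energy, with harmonic modes and a pressure reference: the same saddle point carries a barrier of 16.4 kcal/mol in free energy (harmonic, 1 atm) above the separated molecules at ωB97M-V/def2-TZVP//B3LYP-D3(BJ)/def2-SVP in the gas phase. Going from electronic energy to free energy (harmonic, 1 atm) at B3LYP-D3(BJ)/def2-SVP in the gas phase raises the barrier, counted from the separated molecules, by 13.1 kcal/mol. With the low modes after Grimme, the saddle point carries a barrier of 17.2 kcal/mol in free energy (low modes after Grimme, 1 atm) above the separated molecules at ωB97M-V/def2-TZVP//B3LYP-D3(BJ)/def2-SVP in the gas phase.

One rung remains. The standard state of a free energy for dissolved species fixes the concentration at which each species is counted, as a set molarity, where the gas convention fixes a pressure. Harmonic modes on that footing give a barrier of 14.5 kcal/mol in free energy (harmonic, 1 M) above the separated molecules at ωB97M-V/def2-TZVP//B3LYP-D3(BJ)/def2-SVP in the gas phase. The low-mode treatment on that footing gives a barrier of 15.3 kcal/mol in free energy (low modes after Grimme, 1 M) above the separated molecules at ωB97M-V/def2-TZVP//B3LYP-D3(BJ)/def2-SVP in the gas phase. Going from electronic energy to free energy (low modes after Grimme, 1 M) at B3LYP-D3(BJ)/def2-SVP in the gas phase raises the barrier, counted from the separated molecules, by 12.0 kcal/mol.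

Where does the step lead? The path has a reaction energy in electronic energy between the minima at the two ends of the path at B3LYP-D3(BJ)/def2-SVP in the gas phase that comes to -32.4 kcal/mol. It also has a reaction energy in electronic energy between the minima at the two ends of the path at ωB97M-V/def2-TZVP//B3LYP-D3(BJ)/def2-SVP in the gas phase that comes to -41.8 kcal/mol.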